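Notes to self, groups first, as drawn in `O=[C:2]1[O:8][C@@H:11]2[CH:6]=[CH:10][C@@:7]1(F)[C:4](c1ccc(C(F)(F)F)cc1)=[CH:3]2>>O=[C:2]=[O:8].FC(F)(F)c1ccc(-[c:4]2[c:7](F)[cH:10][cH:6][cH:11][cH:3]2)cc1`: a fluorine sits on bridgehead C7, the para-trifluoromethylphenyl group sits on C4 right next to it, and the other bridgehead, C11, carries a hydrogen and the ring oxygen O8.

The step drawn here, read from left to right, is a retro-Diels-Alder loss of carbon dioxide from the bicyclic adduct of a 2-pyrone and an alkyne.

The reactant has bridgeheads C7 and C11 with three two-atom bridges between them. One bridge is the lactone unit, C2 and O8: C2 is the carbonyl carbon, bonded to C7 on one side and to O8 on the other. The second bridge is C10 and C6, joined by a double bond, each with one hydrogen. The third is C4 and C3, also joined by a double bond; C3 has one hydrogen and C4 has the aryl group. C7 is bonded to fluorine, C2, C10 and C4, and carries no hydrogen.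

Two bonds break: C7-C2 and C11-O8. These are the two links between the lactone bridge and the bridgeheads. C2 leaves with both its oxygens, and O8-C2 rises to a double bond, which gives carbon dioxide. The six carbons that remain, C7, C10, C6, C11, C3 and C4, already form a six-membered ring in the reactant, and that ring is the new benzene ring of the product. C7-C10, C7-C4, C6-C11 and C11-C3, single as drawn in the reactant, gain double-bond character. C10-C6 and C4-C3, double as drawn in the reactant, become ring bonds of the benzene ring. On that ring the fluorine on C7 and the aryl group on C4 stand ortho to each other, and C11 now bears its hydrogen alone.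

Counted from the reactant at its lowest located minimum; in this class one molecule passes through the saddle point; all at B3LYP-D3(BJ)/def2-SVP, geometries and harmonic frequencies too, as an ideal gas at 298.15 K and 1 atm.

Added here are the changes in zero-point energy and thermal enthalpy and the entropy term, which is minus the temperature times the change in entropy.

The barrier goes from 12.4 kcal/mol in electronic energy to 11.5 kcal/mol in free energy: by -0.9 kcal/mol.

Over 163 counted reactions of the class: a median of -1.9 kcal/mol, -2.2 kcal/mol to -1.5 kcal/mol for four in five; here it lies over that range.

Among these reactions a correction of -1.9 kcal/mol brought the electronic barrier to the one in free energy, within a margin of 0.4 kcal/mol, in at least four cases in five.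

12.4 kcal/mol less 1.9 kcal/mol leaves 10.5 kcal/mol; computed: 11.5 kcal/mol; the gap, 1.0 kcal/mol, lies outside the margin.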